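Can you walk me through this step and say how far its reaction energy gets corrected?

Start with the drawing, `CCC[C@@H:5]1[CH2:3][CH2:4][C:8]1=O>>CCC[CH:5]=[CH2:3].O=[C:8]=[CH2:4]`: C5 carries a propyl group and one hydrogen, C8 carries the carbonyl oxygen, and C3 and C4 are methylene carbons. As drawn, from left to right, this step is a [2+2] cycloreversion of a cyclobutanone to a ketene and an alkene.

The left side is one molecule, `CCC[C@@H]1CCC1=O`, a ketone in a ring of four carbons. The right side holds two molecules, the alkene `CCC[CH:5]=[CH2:3]` and the ketene `O=[C:8]=[CH2:4]`. Two ring bonds break, C4-C3 and C5-C8. C3-C5 rises to a double bond in the alkene, and C4-C8 rises to a double bond in the ketene. C8 holds two double bonds on the right side, one to oxygen and one to C4. C5 is a stereocentre on the left side; on the right side it is an alkene carbon bearing the propyl group, and C3 is the methylene end of that alkene.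

The two reaction energies told here are taken between the separate, relaxed molecules of the two sides, as the product side's energy less the reactant side's; the class is one in which one molecule becomes two; a single level serves throughout, B3LYP-D3(BJ)/def2-SVP in the gas phase, for geometries and harmonic frequencies too. The correction of this step is -5.0 kcal/mol: its reaction energy is 28.0 kcal/mol in electronic energy and 23.0 kcal/mol with zero-point energy. Zero-point energy is what vibrations hold even at absolute zero; one molecule ends as two, so some vibrations have turned into free motion, and the product side holds less zero-point energy. Across all classes, over 8,144 computed steps in which one molecule becomes two (none larger than 24 non-hydrogen atoms), the median of the corrections is -3.8 kcal/mol and four in five fall between -5.0 kcal/mol and -2.4 kcal/mol; a step of an unknown class can go by this: take 3.8 kcal/mol off its electronic reaction energy, give or take 1.4 kcal/mol. The 53 steps counted for this class have their median correction at -4.6 kcal/mol, and four in five of the corrections lie between -5.0 kcal/mol and -4.4 kcal/mol; this step's own correction lies at the lower end of that range. The class's rule gives a further step's reaction energy with zero-point energy as its electronic reaction energy less 4.6 kcal/mol, give or take 0.4 kcal/mol, that range's farthest reach from its median; the margins told here describe the correction's spread, not the reaction energy's accuracy. For this step the count of molecules alone leads to 24.2 kcal/mol, the calculation to 23.0 kcal/mol: a gap of 1.2 kcal/mol, inside the count's margin of 1.4 kcal/mol. With the class known, 28.0 kcal/mol less 4.6 kcal/mol comes to 23.4 kcal/mol, which leaves 0.4 kcal/mol to the computed 23.0 kcal/mol, inside the class's margin of 0.4 kcal/mol; the nearer estimate is the class's.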